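Four atoms carry the labels in `CC/[N:8]=[C:9](\C)[N:7](c1ccco1)[C:4](C)=O>>CC[N:8](/[C:9](C)=[N:7]/c1ccco1)[C:4](C)=O`, and the groups on them can be read straight off the drawing. On the left, N7 is a nitrogen with three substituents: the furan ring, joined through the ring carbon next to the ring oxygen; the acetyl group, joined through its carbonyl carbon C4; and C9. C9 in turn bears a methyl group and stands double-bonded to N8, and N8 bears an ethyl group and nothing else besides C9. C4 has a methyl group and an oxygen, and N7 is its third neighbour. Between C4 and N8 lie two atoms, N7 and C9. The acetyl group thus stands on one nitrogen of a nitrogen-carbon-nitrogen chain, and the other nitrogen of that chain carries no acetyl group. The furan ring has five ring atoms, one of them oxygen, and it appears unchanged on both sides of the arrow.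

On the right the same atoms are connected differently. C4 now stands on N8, still with its methyl group and its oxygen. N8 keeps the ethyl group and is singly bonded to C9. N7 has lost the acetyl group, keeps the furan ring and is double-bonded to C9, which keeps its methyl group. Both sides hold the same atoms, so the two structures are isomers, each an amidine with the acetyl group on one of its nitrogens. The drawing describes a shift of the acetyl group from N7 to N8 across C9, and the carbon-nitrogen double bond changes place with it. The ethyl group, the two methyl groups and the furan ring take no part in the bond changes. How high is the barrier to this shift?

Each number in a solvent rests on single points at the gas-phase geometries, in electronic energy at B3LYP-D3(BJ)/def2-SVP, and is set against the gas phase; the barrier is counted from the minimum at the reactant end of the path; up to 0.5 kcal/mol counts as about the same. In the calculation, the shift of the acetyl group from N7 to N8 has a barrier of 23.0 kcal/mol in the gas phase. With the conductor-like model, acetonitrile lowers the barrier by 1.0 kcal/mol; toluene lowers it by 0.5 kcal/mol: the second counts as about the same as in the gas phase. With SMD, acetonitrile lowers the barrier by 1.0 kcal/mol; toluene lowers it by 0.7 kcal/mol. Which of the two continuum models is used, the conductor-like one or SMD, moves the barrier by no more than 0.5 kcal/mol for either solvent. The charges are IAO charges. The labelled atoms are the acetyl carbon C4, the two nitrogens N7 and N8, and the chain carbon C9; at them C4-N8 forms, C4-N7 breaks, N7-C9 rises to a double bond and C9-N8 drops to a single bond. Signs aside, the labelled atoms bear about as much charge at the transition state as at the reactant end of the path. Take 100 steps computed alike whose labelled atoms bear about as much charge, signs aside, at the transition state: acetonitrile in the conductor-like model lowers the barrier in 46 of them, leaves it about the same in 36 and raises it in 18; this step is among the 46 with the lower barrier; in SMD acetonitrile lowers this step's barrier.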